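`c1ccc([C:1]#[N+:9][S-:2])cc1.c1coc([C:6]#[CH:3])n1>>c1ccc(-[c:1]2[n:9][s:2][cH:3][c:6]2-c2ncco2)cc1`

`c1ccc([C:1]#[N+:9][S-:2])cc1.C1CC1[C:6]#[CH:3]>>c1ccc(-[c:1]2[n:9][s:2][cH:3][c:6]2C2CC2)cc1`

Taken from left to right as drawn, each of the two reactions is a 1,3-dipolar cycloaddition of a nitrile sulfide to an alkyne.

Same in both: the left-hand side holds the one nitrile sulfide, with a phenyl group on C1, a triple bond C1-N9, a single bond N9-S2, a formal positive charge on N9 and a formal negative charge on S2. Beside it stands an alkyne with the triple bond C6-C3 and a hydrogen on C3. In the oxazol-2-yl member, C6 carries an oxazol-2-yl group, joined through the ring carbon between that ring's oxygen and nitrogen. In the cyclopropyl member, C6 carries a cyclopropyl group, a three-membered carbon ring joined through one of its carbons.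

The right-hand side of each member is a single molecule, with a five-membered ring running C1, N9, S2, C3, C6 and back to C1. It has two new bonds, C1-C6 and S2-C3. No pair of bonded atoms on the left ends up unbonded. C1-N9 is drawn triple on the left and double in the ring, and C6-C3 is drawn the same way, triple on the left and double on the right. The formal charges on N9 and S2 are gone.

The one changed group is the one on C6, directly on an atom whose bonds change. On the left it sits on an alkyne carbon at the end of C6-C3. On the right it sits on a ring carbon between C1 and C3, at the end of the new bond C1-C6.

Neither the level nor the medium changes: each number is a reaction energy at B3LYP-D3(BJ)/def2-SVP in the gas phase; either member's reaction energy is a difference between the separate, relaxed molecules of the two sides: right-hand side less left-hand side; two reaction energies within 1.0 kcal/mol of each other are too close to call; otherwise the more negative one is named as the lower; neither kind of energy has structures of its own: structures and harmonic frequencies are those of B3LYP-D3(BJ)/def2-SVP; a molecule's zero-point-corrected energy takes in, beside the electronic energy, the energy that its harmonic vibrations keep at absolute zero.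

The oxazol-2-yl member has a reaction energy of -80.6 kcal/mol in electronic energy, the cyclopropyl member one of -77.5 kcal/mol: the oxazol-2-yl member is lower in reaction energy by 3.1 kcal/mol.

In the zero-point-corrected energy the oxazol-2-yl member shows a reaction energy of -76.7 kcal/mol, the cyclopropyl member one of -73.3 kcal/mol: the oxazol-2-yl member is lower in reaction energy by 3.4 kcal/mol.

Subtracting the oxazol-2-yl member's reaction energy from the cyclopropyl member's gives the energy of a formal exchange: the cyclopropyl member's reaction forwards, the oxazol-2-yl member's backwards.

As the kind of energy changes, the oxazol-2-yl member's reaction energy shifts by +3.9 kcal/mol, the cyclopropyl member's by +4.2 kcal/mol; with its sign, the difference is +3.1 kcal/mol before and +3.4 kcal/mol after the change, 0.3 kcal/mol apart.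

Within the class (434 counted pairs from 325 reactions), one reaction energy shifts by 4.1 kcal/mol and a pair's difference by 0.1 kcal/mol (median sizes); in eight pairs out of ten the difference changes by 0.3 kcal/mol at most; a lower member is named in electronic energy in 229 pairs; in the zero-point-corrected energy that member stays lower in 218, gives way in none, and the call is too close in 11; this pair was itself counted for the class.

If a pair is a new one of this class, the difference in the zero-point-corrected energy can be put equal to the one in electronic energy, a rule that is off by 0.3 kcal/mol or less eight times out of ten; the lower member stays the lower in 218 of 229 pairs that can be ranked; a difference changes by 0.1 kcal/mol in the median, a reaction energy on its own shifts by 4.1 kcal/mol: at least twice as much; the accuracy of the harmonic treatment is not what these counts test.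

This pair's own difference changes by 0.3 kcal/mol between the two settings, within the rule's 0.3 kcal/mol; and the oxazol-2-yl member keeps the lower reaction energy from electronic energy to the zero-point-corrected energy.

How often such an estimate holds was counted on some computed cases of the class; for further cases it may hold less often.

On the same geometries the more reliable ωB97M-V/def2-TZVP gives electronic reaction energies of -88.5 kcal/mol for the oxazol-2-yl member and -84.6 kcal/mol for the cyclopropyl member.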